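Start with the flask-eye view of the reactant end of the path, where every bond is still as drawn: `COc1cccc([C:9]2=[CH:1][CH2:2][C:5](=[O:4])[C@H:7]2C)c1>>COc1cccc(/[C:9]([CH:1]=[CH2:2])=[CH:7]/C)c1.[C-:5]#[O+:4]`. The step drawn here, read from left to right, is a cheletropic loss of carbon monoxide from a cyclic ketone to a diene.

Take the left side atom by atom. The starting material `COc1cccc([C:9]2=[CH:1][CH2:2][C:5](=[O:4])[C@H:7]2C)c1` is a five-membered ring built from C9, C1, C2, C5 and C7. C5 is the ketone carbon, and it carries O4 as its carbonyl oxygen. Two ring carbons flank it, C2 on one side and C7 on the other. C2 is a plain methylene. C7 carries one hydrogen and a methyl group, and it is a stereocentre as drawn. The ring's one carbon-carbon double bond joins C1 and C9. C1 carries one hydrogen and is joined to C2. C9 is joined to C7 and carries the aryl group, a benzene ring with a methoxy group meta to the point of attachment. So the aryl group stands on the alkene carbon next to C7, and the methyl group stands on the carbon next to the ketone.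

Now the right side, where two molecules stand. One is carbon monoxide, `[C-:5]#[O+:4]`, made of C5 and O4 and nothing else. The other is the diene `[CH2:2]=[CH:1]/[C:9](=[CH:7]\C)c1cccc(OC)c1`, an open chain in which C9 still carries the aryl group. C1 and C2 make up its vinyl arm, with C2 as a methylene end. C7 still carries its methyl group and its hydrogen, but it is now an alkene carbon and no longer a stereocentre.

Between the two sides, two bonds break: C2-C5 and C7-C5. Both belong to the ketone carbon, which leaves the ring and takes O4 with it. The ring opens into a chain, and no new link appears between atoms that were apart. The rest is a shift of bond orders along the chain. C2-C1 rises to a double bond. C9-C7 rises to a double bond. C1-C9 drops to a single bond. C5-O4 goes from the carbonyl double bond to the triple bond drawn for carbon monoxide. The aryl group, its methoxy group and the methyl group keep their places throughout.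

At B3LYP-D3(BJ)/def2-SVP in the gas phase: electronic energies, counted from the minimum at the reactant end of the path; a bond's progress is the share made of its change in Wiberg bond order between the path's two ends. This step's barrier is 57.9 kcal/mol and its reaction energy +31.2 kcal/mol. At the saddle point C2-C5 measures 2.29 Å (bond order 0.32) and C7-C5 measures 2.01 Å (bond order 0.46). There the two breaking bonds have come 59% of their way on the mean; in its class, 333 steps computed alike, the median is 58% and eight of ten lie between 56% and 60%: this step lies at the upper edge of that span, within a point of its end. Halved at the median of their reaction energies, +28.4 kcal/mol, these steps show a median of 57% at the saddle points of the less uphill half and of 58% in the other half: within a point of each other: in this class the two halves do not part; this step is of the more uphill half. Beside two other classes computed alike, from the most downhill on, each with its median reaction energy and the median of how far the bonds have come at its saddle points: a 1,3-dipolar cycloaddition of a nitrile sulfide to an alkene, 410 steps: -33.6 kcal/mol, 27%; a Claisen-type [3,3]-sigmatropic rearrangement of an allyl vinyl or allyl aryl ether, sulfide or amine, 2,117 steps: -16.3 kcal/mol, 44%; this step's class, 333 steps: +28.4 kcal/mol, 58%. On a next step of this step's class allow for 2 points to either side of the class's median: eight of ten or more of its steps lie within that. At the more reliable ωB97M-V/def2-TZVP the median reaction energy for the 1,3-dipolar cycloaddition of a nitrile sulfide to an alkene would be about -44 kcal/mol in place of -33.6 kcal/mol.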